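Which bonds change in this step, `[CoH:5]<-1(<-[P:3](c2ccccc2)(c2ccccc2)c2ccccc2)(<-[C-]#[O+])(<-[CH:2](=[CH2:1]1)C/N=C1/NCC(S1)=C)<-[C-:4]#[O+]>>[Co:5](<-[C-:4]#[O+])(<-[C-]#[O+])(<-[P:3](c1ccccc1)(c1ccccc1)c1ccccc1)[CH2:1][CH2:2]C/N=C1\SC(=C)CN1`? C2-H5 forms while Co5-H5 and Co5-C2 turn into an agostic contact. As drawn, the step is an insertion of an alkene into a cobalt-hydrogen bond that gives the linear alkyl. What sits on the metal? The ligands on Co5 at the start include triphenylphosphine and two carbon monoxide ligands. You also find the hydride H5 and the alkene C1-C2, held side-on, and C2 carries a methylene tied through a nitrogen to a five-membered ring that holds sulfur and a second nitrogen. The energies and structures come from a neural network potential named OrbMol v2; OrbMol v2 aims to copy ωB97M-V/def2-TZVPD, and a small network trained at that level on similar steps corrected both geometries and energies. On Co5, P3 starts opposite H5, and at the end it still stands opposite H5.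

The forecaster had the drawing, the kind of step, the method and a note on the starting form, but no number. The forecaster reasoned that, with P3 opposite H5, the alkene had to turn about its axis to the metal until C2 approached H5 and C1 tilted toward Co5. It judged that this turn gave up some back-donation from the metal into the alkene and added to the cost, while the carbonyls, competing for the same electrons, left the alkene only loosely held. It expected the electron-rich phosphine to weaken Co5-H5 and make the hydride mobile. It reasoned that hydride migration to a late-metal alkene was usually easy, and it pictured a four-centred path ending in an alkyl with a metal contact to the new carbon-hydrogen bond. It allowed a little extra strain from the large phosphine as the alkene turned, and it gave the distant heterocycle mainly bulk and weak electronic effects. From all this the forecaster expected a moderate barrier and a fairly early saddle point, with real interaction between C2 and H5 and only a modest stretch of Co5-H5.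

What does the calculation give you? The scale is gas-phase electronic energy, from the starting form. The step climbs over an activation barrier of 3.5 kcal/mol. A single starting conformer lies behind the barrier. The guess of 13.0 kcal/mol for the barrier turned out 9.5 kcal/mol too high. And the finish? The end lies at 0.0 kcal/mol against the start, which counts as level.

Now follow the moving hydrogen. C2-H5 is 1.61 Å at the top and 1.23 Å at the finish, and at the outset Co5-H5 is 1.46 Å, at the top 1.50 Å, at the finish 1.63 Å. The guess of 1.68 Å for C2-H5 at the transition state was 0.07 Å too long, and the guess for Co5-H5 at the transition state, 1.52 Å, ended up 0.02 Å too long. How does the metal hold the alkene carbons? Co5-C2 reads 2.12 Å at the top, against 2.13 Å at the outset and 2.14 Å at the finish, and at the top Co5-C1 is 2.07 Å, at the finish 1.98 Å. C2-C1 moves from 1.38 Å through 1.40 Å at the top to 1.47 Å. How does the alkene sit on its way through? The alkene starts turned across the bond from Co5 to H5 and has not fully lined up at the saddle point. What about the other ligands? Co5-P3 runs from 2.21 Å at the outset to 2.18 Å at the top and to 2.14 Å at the finish, and Co5-C4 runs from 1.77 Å at the outset to 1.80 Å at the top and to 1.82 Å at the finish. Look again at the end form. The drawing omits it, but at the end H5 and C2 are still held by Co5, an agostic contact.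

What should you keep in mind? The complex was taken as a singlet at all three points. Zero-point energy is not part of the electronic energies, while a hydrogen moves in this step. Forms with the ligands rearranged were not computed, and no other reactive group of the molecule was tested. The drawing fixed which carbon ends on cobalt, and the calculation did not choose it.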